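Note to self, the step in question: `CC[C:2](=[O:9])/[CH:8]=[C:4](/C)[O:1][C:3](=O)c1cc(F)cc(F)c1>>CC/[C:2]([O:9][C:3](=O)c1cc(F)cc(F)c1)=[CH:8]/[C:4](C)=[O:1]`.

The forecaster reasoned that the acyl group on O1 should swing across to O9. The step drawn here, read from left to right, is a 1,5-shift of an acyl group between the two oxygens of an enol ester of a 1,3-dicarbonyl compound.

Reading the drawing first. On the left, O1 sits on C4, which carries the methyl group, and O9 is the ketone oxygen on C2, which carries the ethyl group. C8 links C2 and C4, and C3 is the carbonyl carbon of the difluorobenzoyl group. On the right the roles are swapped: O9 carries the acyl group and C4 is the ketone carbon. O9-C3 forms and O1-C3 breaks. Along the backbone, C4-O1 rises to a double bond, O9-C2 drops to a single bond, C2-C8 rises to a double bond and C8-C4 drops to a single bond.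

Ethyl and methyl should differ only slightly as donors, so the two ends were expected to lie close in energy. The forecaster concluded that a symmetric migration of this kind should have a central transition state. The forecaster expected the two partial bonds to C3 to be almost equal in length, with the forming one marginally longer. The forecaster reasoned that the barrier should come from the cost of bending C3 toward a tetrahedral geometry. That cost was expected to be partly offset by the electron-poor difluorophenyl ring, which should make C3 more electrophilic. The reacting atoms were expected to be preorganized, so the entropic penalty should be small. The forecaster guessed a figure for each of the two distances and one for the barrier.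

Now the calculation, starting with the look of the transition state. By bond order is meant the Wiberg bond order in the IAO basis, by charge the IAO charge, at B3LYP-D3(BJ)/def2-SVP. At the acyl carbon the calculation finds an O9-C3 bond order of 0.52 at the transition state and an O1-C3 bond order of 0.52. In terms of progress, O9-C3 has made 52% of its change in bond order, and O1-C3 has made 49% of its change in bond order. The two forming and breaking bonds have made 50% of their change in bond order on average. Concerning the position of the saddle point, the blind forecast that the transition state would be central holds: the saddle point is central. Between the two bonds to C3, O9-C3 and O1-C3 are about equally far along at the transition state, with a synchronicity of 0.96 at the transition state. Over the whole path, along the path O9-C3 and O1-C3 change together, and the path runs in one stage.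

The backbone at the transition state carries a C2-C8 bond order of 1.36 at the transition state and a C8-C4 bond order of 1.36. The two carbon-oxygen bonds at its ends stand at a C4-O1 bond order of 1.38 and an O9-C2 bond order of 1.37.

Charges next, each atom beside itself. The path opens with O9 with a charge of -0.43 e at the reactant end of the path, and the transition state has O9 with a charge of -0.37 e at the transition state. The other oxygen goes from O1 with a charge of -0.33 e at the reactant end of the path to O1 with a charge of -0.37 e at the transition state. The acyl carbon goes from C3 with a charge of 0.53 e at the reactant end of the path to C3 with a charge of 0.54 e at the transition state.

Now the distances at the acyl carbon. For O1-C3, the path opens with O1-C3 measuring 1.37 Å at the reactant end of the path. The optimised transition state has O1-C3 measuring 1.69 Å at the transition state. The forecast of 1.88 Å for O1-C3 was 0.19 Å too long. For O9-C3, the path finishes with O9-C3 measuring 1.38 Å at the product end of the path. The transition state has O9-C3 measuring 1.69 Å at the transition state. The forecast of 1.93 Å for O9-C3 was 0.24 Å too long.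

That leaves the height of the climb. The level is ωB97M-V/def2-TZVP//B3LYP-D3(BJ)/def2-SVP in the gas phase and the energies are given in free energy (low modes after Grimme, 1 M), unless something else is named; a barrier is counted from the minimum at the reactant end of the path. The calculation gives a 15.6 kcal/mol barrier in free energy (low modes after Grimme, 1 M) above the minimum at the reactant end of the path at ωB97M-V/def2-TZVP//B3LYP-D3(BJ)/def2-SVP in the gas phase. The blind forecast of 28.0 kcal/mol for the barrier in free energy (low modes after Grimme, 1 M) above the minimum at the reactant end of the path at ωB97M-V/def2-TZVP//B3LYP-D3(BJ)/def2-SVP in the gas phase was 12.4 kcal/mol too high.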